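`CCC[C:9]1=[CH:5][CH:7]=[CH:2][C:3](C)(C)[S:8]1>>CCC[C:9](/[CH:5]=[CH:7]\[CH:2]=[C:3](C)C)=[S:8]`

`CCO[C:9]1=[CH:5][CH:7]=[CH:2][C:3](C)(C)[S:8]1>>CCO[C:9](/[CH:5]=[CH:7]\[CH:2]=[C:3](C)C)=[S:8]`

As drawn, from left to right, either reaction is a six-electron ring opening of a 2H-thiopyran, in which the bond from sulfur to the saturated ring carbon breaks, to an open-chain thiocarbonyl compound with a cis middle double bond.

One group separates the two drawings: the group on C9, a propyl chain in the propyl member and an ethoxy group in the ethoxy member. In the propyl member a chain carbon is bonded to C9, and in the ethoxy member the oxygen is. The rest of the two molecules is identical. Each starting molecule is a six-membered ring of one sulfur and five carbons. In the ring, S8 is bonded to C9 and to C3, and C3 is the saturated carbon, carrying two methyl groups. S8-C3 breaks, the one bond lost in either reaction, and no new bond forms between separate atoms. S8-C9 rises to a double bond, C3-C2 rises to a double bond, and C7-C5 rises to a double bond. C2-C7 drops to a single bond, and C5-C9 drops to a single bond. C9 itself neither gains nor loses a bond, but its bonds to S8 and C5 change order, and it is the direct neighbour of S8, one end of the breaking bond. The changed group therefore sits next to an atom that loses a bond. Each product is an open chain with the thiocarbonyl at one end and C3, with its two methyl groups, at the other. The propyl member gives a thioketone, and the ethoxy member gives a thionoester.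

For either member a barrier is the height above the reactant at its lowest located minimum; both levels are asked on one set of geometries, optimised at B3LYP-D3(BJ)/def2-SVP; two barriers that lie 1.0 kcal/mol or less apart count as too close to call; every barrier below is an electronic energy in the gas phase.

At M06-2X/def2-TZVP the barrier is 31.3 kcal/mol for the propyl member and 24.4 kcal/mol for the ethoxy member, a gap of 6.9 kcal/mol with the ethoxy member as the lower.

For the propyl member the barrier at ωB97M-V/def2-TZVP is 32.5 kcal/mol, for the ethoxy member it is 25.4 kcal/mol: the ethoxy member has the lower one, by 7.1 kcal/mol.

The change from M06-2X/def2-TZVP to ωB97M-V/def2-TZVP moves the propyl member's barrier by +1.2 kcal/mol and the ethoxy member's by +1.0 kcal/mol; the gap, the ethoxy member's barrier less the propyl member's, goes from -6.9 kcal/mol to -7.1 kcal/mol: a move of 0.2 kcal/mol.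

With 263 pairs of 242 reactions of this class counted, the median size of a barrier's move is 1.2 kcal/mol, that of a gap's move 0.2 kcal/mol; 0.4 kcal/mol or less holds for eight of ten gaps; among the 154 pairs with a called gap at M06-2X/def2-TZVP the order is the same at ωB97M-V/def2-TZVP for 148, the other way round for none and too close to call for 6; this pair is one of those counted.

As for a further pair of this class, take the gap at M06-2X/def2-TZVP as the estimate of the gap at ωB97M-V/def2-TZVP, usually to within 0.4 kcal/mol; a single barrier is another matter: its median move, 1.2 kcal/mol, is at least twice the gap's, 0.2 kcal/mol; these numbers leave aside how near either level comes to the truth.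

For this pair the gap's move is 0.2 kcal/mol: within the 0.4 kcal/mol of eight in ten; the pair's order holds: the ethoxy member has the lower barrier at M06-2X/def2-TZVP and at ωB97M-V/def2-TZVP.

How often such an estimate holds was counted on some computed cases of the class; for further cases it may hold less often.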